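`CO[c:8]1o[cH:5][cH:3][cH:7]1.C[N:9]=[O:4]`

Two bonds have to be made: C5-N9 forms and C8-O4 forms. No bond is broken outright. The partners are `COc1ccco1` and `CN=O`, and with labels the step reads `CO[c:8]1o[cH:5][cH:3][cH:7]1.C[N:9]=[O:4]>>CO[C@:8]12O[C@H:5]([CH:3]=[CH:7]1)[N:9](C)[O:4]2`.

What do the drawn structures show beyond the two new bonds? C5 and C8 are the two ring carbons next to the ring oxygen of the five-membered ring, and C8 carries the methoxy group. C5-C3 drops to a single bond, C7-C8 drops to a single bond, and C3-C7 rises to a double bond. N9-O4 drops to a single bond. The product `CO[C@@:8]12[CH:7]=[CH:3][C@@H:5](O1)[N:9](C)[O:4]2` is bicyclic, with the old ring oxygen bridging C5 and C8.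

What shape does the saddle point take? The reacting atoms C5, C3, C7, C8, O4 and N9 form a ring of six atoms there, and the arrangement is endo.

Where do the geometries come from, and how are the energies counted? The saddle point and the minima on both sides were optimised once, and every other level named below is a single point on those structures. For what comes next, the level is B3LYP-D3(BJ)/def2-SVP in the gas phase and the energies are given in electronic energy, unless something else is named; a barrier is counted from the separated molecules.

How high is the barrier at the level of the geometries themselves? The calculation finds a 4.8 kcal/mol barrier in electronic energy above the separated molecules at B3LYP-D3(BJ)/def2-SVP in the gas phase. For the balance between the two sides it returns a reaction energy in electronic energy between the separate, relaxed molecules of the two sides at B3LYP-D3(BJ)/def2-SVP in the gas phase that comes to -10.2 kcal/mol.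

What does the second level, on the same structures, give for this saddle point? The single points yield a 10.8 kcal/mol barrier in electronic energy above the separated molecules at B3LYP/def2-SVP//B3LYP-D3(BJ)/def2-SVP in the gas phase. As for the shift, going from B3LYP-D3(BJ)/def2-SVP to B3LYP/def2-SVP//B3LYP-D3(BJ)/def2-SVP, in electronic energy in the gas phase, raises the barrier, counted from the separated molecules, by 6.0 kcal/mol. The two sides are separated here by a reaction energy in electronic energy between the separate, relaxed molecules of the two sides at B3LYP/def2-SVP//B3LYP-D3(BJ)/def2-SVP in the gas phase that comes to -4.6 kcal/mol.

What does the third level give, again on the same structures? Computed there is a 10.7 kcal/mol barrier in electronic energy above the separated molecules at ωB97X-D/6-311+G(d,p)//B3LYP-D3(BJ)/def2-SVP in the gas phase. The accompanying result for the two sides is a reaction energy in electronic energy between the separate, relaxed molecules of the two sides at ωB97X-D/6-311+G(d,p)//B3LYP-D3(BJ)/def2-SVP in the gas phase that comes to -10.5 kcal/mol. Against the level of the geometries, going from B3LYP-D3(BJ)/def2-SVP to ωB97X-D/6-311+G(d,p)//B3LYP-D3(BJ)/def2-SVP, in electronic energy in the gas phase, raises the barrier, counted from the separated molecules, by 5.8 kcal/mol.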